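The bonds to be made and broken are read from the reaction as drawn, `N#CC[C@H:8]1[CH2:1][CH2:2][C:3]1=O>>N#CC[CH:8]=[C:3]=O.[CH2:1]=[CH2:2]`. The step drawn here, read from left to right, is a [2+2] cycloreversion of a cyclobutanone to a ketene and an alkene. C8-C1 and C2-C3 break, and both belong to the ring of the reactant. No pair of atoms that stands apart in the reactant is joined in the products. On the product side, C8-C3 rises to a double bond, and C1-C2 rises to a double bond as well. The reactant is one molecule, the cyclobutanone `N#CC[C@H:8]1[CH2:1][CH2:2][C:3]1=O`, whose four-membered ring runs through C8, C1, C2 and C3. C3 is the carbonyl carbon, C1 and C2 are methylene carbons, and C8 is a stereocentre bearing one hydrogen and a cyanomethyl group. The product side holds two molecules. One is the ketene `N#CC[CH:8]=[C:3]=O`, with the oxygen on C3 and the cyanomethyl group on C8. The other is ethene, `[CH2:1]=[CH2:2]`, built from C1 and C2.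
Reaction energies are differences between the separate, relaxed molecules of the two sides; the energies are electronic, in the gas phase; the geometries come from B3LYP-D3(BJ)/def2-SVP and stay the same at both levels. This step's reaction energy reads 33.0 kcal/mol at B3LYP-D3(BJ)/def2-SVP and 26.4 kcal/mol at B3LYP-D3(BJ)/def2-TZVP: the reaction energy shifts by -6.6 kcal/mol. Over 53 counted steps of this class, the shift has its median at -6.6 kcal/mol; -7.3 kcal/mol to -6.1 kcal/mol holds eight of ten; this step, one of those counted, lies inside that span. On a further step of the class, the class's rule gives that step's reaction energy at B3LYP-D3(BJ)/def2-TZVP as the one at B3LYP-D3(BJ)/def2-SVP less 6.6 kcal/mol; 0.7 kcal/mol is the margin, that span's farthest reach from its median; it is the shift's spread that the margin measures: how near either level comes to the true value is another matter. On this step 33.0 kcal/mol less 6.6 kcal/mol gives 26.4 kcal/mol, which is the value computed at B3LYP-D3(BJ)/def2-TZVP to the tenth.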